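We start with the frontier orbitals of the two molecules on the board, `[CH:7]#[N+:2][CH2-:9].CCN(C)[C:8]#[N:3]>>CCN(C)[C:8]1=[N:3][CH2:9][N:2]=[CH:7]1`. Partner A is `[CH:7]#[N+:2][CH2-:9]`, which bears N2, C7 and C9, and partner B is `CCN(C)[C:8]#[N:3]`, which bears N3 and C8. In the calculation, partner A has the HOMO of partner A at -5.8 eV at B3LYP-D3(BJ)/def2-SVP and the LUMO of partner A at -0.5 eV at B3LYP-D3(BJ)/def2-SVP. Partner B, for its part, has the HOMO of partner B at -6.6 eV at B3LYP-D3(BJ)/def2-SVP and the LUMO of partner B at 1.0 eV at B3LYP-D3(BJ)/def2-SVP. Which filled orbital stands closer to which empty one? The gap from the HOMO of partner B to the LUMO of partner A at B3LYP-D3(BJ)/def2-SVP, 6.1 eV, is smaller than the gap from the HOMO of partner A to the LUMO of partner B at B3LYP-D3(BJ)/def2-SVP, 6.7 eV. We keep that in mind and come back to the electrons once the two partners have met.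

Now let us read the drawing itself. As drawn, from left to right, this step is a 1,3-dipolar cycloaddition of a nitrile ylide to a nitrile. The product is a ring of five atoms. Two bonds form, C7-C8 and C9-N3, and we see no bond break outright. In the drawing, C8-N3 is a triple bond in partner B and a double bond in the product, and N2-C7 is a triple bond in partner A and a double bond in the product. C8 carries a nitrogen with an ethyl group and a methyl group on it. In partner A, C7 bears one hydrogen, C9 is a methylene end with a formal negative charge, and N2 carries a formal positive charge. That leaves us with some open questions. How long are the two new contacts at the saddle point? Which of the new bonds has come further? How much of the old bonding remains there, and where between the partners and the product does that point lie?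

Take the lengths to begin with: the optimised saddle point has C7-C8 at 2.36 Å and C9-N3 at 2.34 Å at the transition state. To speak of progress we need a measure, and here bond orders are Wiberg bond orders in the IAO basis and charges are IAO charges, at B3LYP-D3(BJ)/def2-SVP. The new contacts show a C7-C8 bond order of 0.24 at the transition state and a C9-N3 bond order of 0.21. The bonds already present show a C8-N3 bond order of 2.48 and an N2-C9 bond order of 1.55. As for progress, C7-C8 has made 23% of its change in bond order, and C9-N3 has made 20% of its change in bond order. C7-C8 and C9-N3 are about equally far along at the transition state. As for the position on the path, the transition state is early. We can now return to the electrons and ask which partner gives them up. Partner A has given up 0.13 e of charge at the transition state, and partner B has taken up 0.13 e of charge at the transition state.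

How high is the climb to this point? Energies are given in free energy (harmonic, 1 atm) at ωB97M-V/def2-TZVP//B3LYP-D3(BJ)/def2-SVP in the gas phase, unless something else is named, and a barrier is counted from the complex of the two partners. The calculation gives a barrier in free energy (harmonic, 1 atm) above the complex of the two partners at ωB97M-V/def2-TZVP//B3LYP-D3(BJ)/def2-SVP in the gas phase that comes to 16.7 kcal/mol. What does it cost to bend each partner into shape, and what comes back from their contact? Here the 10.9 kcal/mol of electronic energy to distort partner A, the 9.4 kcal/mol of electronic energy to distort partner B and the electronic interaction energy of -13.9 kcal/mol between them add up to the barrier of 6.4 kcal/mol in electronic energy above the separated molecules at B3LYP-D3(BJ)/def2-SVP in the gas phase. Where does the step end, once the ring has closed? We arrive at a reaction energy of -58.2 kcal/mol in free energy (harmonic, 1 atm) between the minima at the two ends of the path at ωB97M-V/def2-TZVP//B3LYP-D3(BJ)/def2-SVP in the gas phase.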